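`[H]/N=[CH:6]\[N:7](C)[CH:2]=[C:3](O)O`

The ring of atoms in which the bonds change holds four atoms at the saddle point, C2, C3, N7 and C6, in this reaction: `[H]/N=[CH:6]\[N:7](C)[CH:2]=[C:3](O)O>>[H]/N=[CH:6]\[C@H:2]1[C:3](O)(O)[N:7]1C`. In this step, as in every member of its class, a carbon-carbon bond forms, a carbon-nitrogen bond forms, a carbon-nitrogen bond breaks and a carbon-carbon double bond becomes a single bond; the members are steps that start from one molecule, all from two public data sets and recomputed here. For the class it counts which bonds change and which of them share an atom, nothing else in the molecule; no member has more than 10 non-hydrogen atoms.

The starting molecule is a single open-chain molecule built around N7, a nitrogen with three carbon neighbours. One neighbour is the methyl group. The second is C6, which carries one hydrogen and a double bond to an imine nitrogen with its own hydrogen. The third is C2, which carries one hydrogen and a double bond to C3. C3 bears two hydroxyl groups and has no hydrogen. Between the reacting atoms two bonds form and one breaks: N7-C6 breaks, C2-C6 forms and N7-C3 forms. C3-C2 drops to a single bond. The product has a new three-membered ring of C2, C3 and N7. C2 now bears one hydrogen and C6 as a side chain outside the ring, C3 is a ring carbon with two hydroxyl groups, and N7 is a ring nitrogen with the methyl group. C2 is a stereocentre as drawn.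

One level throughout, B3LYP-D3(BJ)/def2-SVP, gas phase, geometries and harmonic frequencies included; in this class one molecule passes through the saddle point; each barrier is taken from the minimum at the reactant end of the path. The zero-point energy is the vibrational energy left at absolute zero; the saddle point's share less the starting point's is added to the electronic barrier. A correction of -2.4 kcal/mol leads from this step's barrier of 83.3 kcal/mol in electronic energy to 80.9 kcal/mol with zero-point energy. -2.0 kcal/mol is the median correction over 180 of the class's steps, and -3.8 kcal/mol to -1.2 kcal/mol holds four in five of them; the step told here lies inside that range. To estimate a further step of this class, take 2.0 kcal/mol off its electronic barrier and expect to be within 1.8 kcal/mol, as for at least four in five counted steps. Tried on this step: 83.3 kcal/mol with 2.0 kcal/mol taken off comes to 81.3 kcal/mol; the calculation gives 80.9 kcal/mol: 0.4 kcal/mol off, inside the margin.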